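The bonds to be made and broken in `c1coc([C:4]2=[CH:9][CH2:5][CH2:1]2)c1>>c1coc([C:4]([CH:9]=[CH2:5])=[CH2:1])c1` all lie among four carbons: C1, C4, C5 and C9. On the left stands a cyclobutene whose four ring atoms are exactly these carbons, with a furan ring as its one substituent. On the right stands an open-chain diene that carries the same furan ring. As drawn, from left to right, this step is an electrocyclic ring opening of a cyclobutene.

In the reactant, C4 and C9 share the double bond of the four-membered ring. Single bonds join C9 to C5, C5 to C1, and C1 back to C4. Reading across the two structures gives the changes bond by bond. C1-C5 breaks. This bond lies across the ring from the double bond, and both of its atoms are methylene carbons. C1-C4 rises to a double bond. C9-C5 rises to a double bond. C4-C9 drops to a single bond. The four carbons then form a chain that runs C1, C4, C9, C5, with a double bond at each end and a single bond in the middle, so the two double bonds of the product are conjugated.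

The substituents are distributed unevenly over these four atoms. C4 carries the furan ring, joined through the ring carbon next to the ring oxygen, which places that oxygen two bonds from C4. C4 bears no hydrogen on either side of the reaction. C9 bears one hydrogen and no other group on both sides. C1 and C5 each bear two hydrogens on both sides, and in the product they are the two methylene ends of the diene. C1 is bonded to the carbon that carries the furan ring, whereas C5 is bonded to the carbon that carries the hydrogen. The furan ring stands beside the reacting carbons as an unchanged group: its double bonds adjoin the ring double bond at C4 in the reactant and adjoin the new double bond at C4 in the product.

A bond's progress is the share made of its change in Wiberg bond order from end to end of the path; the energies, electronic, in the gas phase, at B3LYP-D3(BJ)/def2-SVP, count from the minimum at the reactant end of the path. The step has a barrier of 35.1 kcal/mol and a reaction energy of -6.7 kcal/mol. The saddle point has C1-C5 at 2.15 Å (bond order 0.62). At the saddle point the breaking bond has come 41% of its way; its class, 210 steps computed alike, has a median of 45%, with eight of ten from 41% to 49%: this step lies at the lower edge of that span. Of these steps the half with a reaction energy of -9.5 kcal/mol or under has its saddle points at a median of 46%, the other half at 43%: in this class the two halves do not part clearly; this step is of the less downhill half. Three classes computed alike, in the order of their median reaction energies, each with that median and with the median of how far the bonds have come at its saddle points: a 1,3-dipolar cycloaddition of a nitrile oxide to an alkene, 1,461 steps: -34.6 kcal/mol, 26%; a [3,3]-sigmatropic rearrangement of an allylic cyanate or thiocyanate to an isocyanate or isothiocyanate, 162 steps: -29.8 kcal/mol, 38%; this step's class, 210 steps: -9.5 kcal/mol, 45%. At the more reliable ωB97M-V/def2-TZVP the median reaction energy for the 1,3-dipolar cycloaddition of a nitrile oxide to an alkene would be about -45 kcal/mol in place of -34.6 kcal/mol.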